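`C/[CH:2]=[CH:4]\N.N[CH:5]=[O:6]`

Student: How far does the barrier of a step like this one depend on the kind of calculation behind it, and what should I allow for on the next one?

Tutor: Let us begin with the drawing, where a methyl group sits on C2 and an amino group on C4 of one molecule, and an amino group sits on C5 of the other, next to O6: `C/[CH:2]=[CH:4]\N.N[CH:5]=[O:6]>>C[CH:2]1[C@H:5](N)[O:6][C@H:4]1N`. A carbon-carbon bond forms, a carbon-oxygen bond forms, a carbon-carbon double bond becomes a single bond and a carbon-oxygen double bond becomes a single bond: this pattern the step shares with the other members of its class, steps that start from two molecules, all from a public data set, all recomputed alike. The class takes in which changing bonds share an atom and leaves out all else in a structure; in size the members go up to 10 non-hydrogen atoms.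

Take the two molecules in turn. The first is an enamine: a double bond joins C2 and C4, each of these carbons carries one hydrogen, and the nitrogen of the amino group is attached directly to C4. The methyl and amino groups are drawn on the same side of that double bond. The second molecule is formamide, in which C5 carries one hydrogen and its amino group and is double-bonded to O6.

Between these molecules, C2-C5 forms and C4-O6 forms, while C4-C2 and C5-O6 each drop to a single bond. The product holds a new four-membered ring of three carbons and one oxygen, an oxetane. In it, O6 links C4 and C5, each bearing an amino group and one hydrogen, and C2 bears the methyl group and one hydrogen. C4 and C5 are drawn with a defined configuration, and C2 is drawn with none.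

Barriers from the separated molecules, in electronic energy, in the gas phase, on geometries optimised at B3LYP-D3(BJ)/def2-SVP. Between M06-2X/def2-TZVP and ωB97M-V/def2-TZVP this step's barrier moves by -1.0 kcal/mol: from 41.5 kcal/mol to 40.5 kcal/mol. That move has a median of -1.5 kcal/mol in its class (193 steps computed alike) and runs from -2.3 kcal/mol to -0.9 kcal/mol in eight of ten: this step lies inside that span. The barrier at ωB97M-V/def2-TZVP of a next step computed alike is estimated by its barrier at M06-2X/def2-TZVP with the class's median added, give or take 0.8 kcal/mol: of the steps counted, eight of ten or more bear that out. If nothing is added, this step's barrier at M06-2X/def2-TZVP is 1.0 kcal/mol off the one at ωB97M-V/def2-TZVP; once the median is added the distance is 0.5 kcal/mol (the sum: 40.0 kcal/mol): within the allowance. The 193 steps counted include this step.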